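`CC(C)(C)[N+:7](=[CH2:5])[O-:2].Br[C:8]#[CH:6]>>CC(C)(C)[N:7]1[CH2:5][C:8](Br)=[CH:6][O:2]1`

`CC(C)(C)[N+:7](=[CH2:5])[O-:2].C[C:8]#[CH:6]>>CC(C)(C)[N:7]1[CH2:5][C:8](C)=[CH:6][O:2]1`

Taken from left to right as drawn, each of the two reactions is a 1,3-dipolar cycloaddition of a nitrone to an alkyne.

The single change between the two structures is the group on C8: a bromine atom in the bromo member, a methyl group in the methyl member. On the left-hand side of each reaction stand two molecules. One is the same nitrone in both members, with the methylene carbon C5 doubly bonded to N7, a tert-butyl group on N7, and O2 singly bonded to N7; N7 carries a formal positive charge and O2 a formal negative one. The other is a terminal alkyne, with C8 triply bonded to C6 and a hydrogen on C6: bromoethyne in the bromo member, propyne in the methyl member. On the right-hand side of each reaction stands one neutral molecule, with a ring of five atoms running N7, C5, C8, C6, O2 and back to N7. Two bonds are new: C5-C8 and O2-C6. C5-N7 drops to a single bond, and C8-C6 drops to a double bond. The formal charges on N7 and O2 are gone. On the left-hand side the changed group is bonded directly to C8, an alkyne carbon; on the right-hand side it stands on the same atom, now a ring carbon that carries the new bond to C5 and the double bond to C6.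

Reaction energies are ranked with their signs, the more negative being the lower, and not ranked at 1.0 kcal/mol or less apart; the four reaction energies are electronic energies, computed for the gas phase; one definition serves both members: right-hand side less left-hand side, taken between the separate, relaxed molecules of the two sides; at neither level is a structure relaxed again: reactants and products stand as optimised at B3LYP-D3(BJ)/def2-SVP.

At B3LYP-D3(BJ)/def2-SVP the bromo member shows a reaction energy of -53.7 kcal/mol, the methyl member one of -47.1 kcal/mol; the two differ by 6.6 kcal/mol, with the bromo member the lower.

At B3LYP-D3(BJ)/def2-TZVP the reaction energy of the bromo member is -47.5 kcal/mol and that of the methyl member -40.1 kcal/mol; the difference comes to 7.4 kcal/mol, and the lower value belongs to the bromo member.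

The methyl member's reaction energy less the bromo member's equals the energy of an exchange on paper, in which the methyl member's reaction runs forwards and the bromo member's backwards.

On going from B3LYP-D3(BJ)/def2-SVP to B3LYP-D3(BJ)/def2-TZVP the reaction energy of the bromo member shifts by +6.2 kcal/mol, the one of the methyl member by +7.0 kcal/mol; the difference was +6.6 kcal/mol and becomes +7.4 kcal/mol: a change of 0.8 kcal/mol.

For this class the count runs over 482 pairs, which draw on 461 reactions: a pair's difference changes by a median of 0.6 kcal/mol, against 7.5 kcal/mol for a reaction energy alone, both as sizes; in eight pairs out of ten the change is 1.1 kcal/mol or less; of 315 pairs with a lower member at B3LYP-D3(BJ)/def2-SVP, that member is still the lower at B3LYP-D3(BJ)/def2-TZVP in 285, the other one in none, and the call is too close in 30; this pair is one of the pairs counted for the class.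

For a pair of the class that was not counted, the difference at B3LYP-D3(BJ)/def2-SVP serves as the estimate at B3LYP-D3(BJ)/def2-TZVP, to within 1.1 kcal/mol eight times out of ten; of the 315 ranked pairs the ranking survives in 285; single reaction energies are shifted at least twice as much, 7.5 kcal/mol against 0.6 kcal/mol in the median; what is measured is the change of level, not the error of either level.

This pair: a change of 0.8 kcal/mol in the difference, within the 1.1 kcal/mol that covers eight pairs in ten; at B3LYP-D3(BJ)/def2-SVP as at B3LYP-D3(BJ)/def2-TZVP, the lower reaction energy belongs to the bromo member.

How often such an estimate holds was counted on some computed cases of the class; for further cases it may hold less often.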